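Bonds to make and break in `CC[C@@:3]1(c2ccccc2OC)[CH2:5][C:6](=O)[O:9]1>>CC[C:3](c1ccccc1OC)=[CH2:5].O=[C:6]=[O:9]`: C5-C6 breaks, C3-O9 breaks, and no pair of atoms that started apart ends up joined. The starting molecule is a four-membered cyclic ester, and its ring runs C3, C5, C6, O9 and back to C3. Those two bonds are opposite sides of that ring. C6 is the carbonyl carbon of the ester: besides its ring neighbours C5 and O9, it carries an oxygen through a double bond. O9 is the ring oxygen, singly bonded to both C6 and C3. C5 is a plain methylene, with two hydrogens and no other substituent. C3 is the one stereocentre of the molecule and has no hydrogen. Outside the ring it bears an ethyl group and a phenyl ring, and that phenyl ring has a methoxy group ortho to its bond to C3. The one ring gives two separate molecules. C5-C3 rises to a double bond, and C5 is now the methylene end of an alkene. O9-C6 rises to a double bond, and C6 leaves with two double bonds to oxygen, as carbon dioxide. A card (the numbers of one class's reactions, counted together) of this reaction's class rests on 33 reactions that we have computed ourselves; each is, as drawn, a loss of carbon dioxide from a beta-lactone ([2+2] cycloreversion to an alkene); these reactions all start from a 4,4-disubstituted, 3-substituted, 4-substituted or 3,3,4-trisubstituted beta-lactone. The setting: electronic energy, ωB97M-V/def2-TZVP//B3LYP-D3(BJ)/def2-SVP, the gas phase; a barrier is measured from the minimum at the reactant end of the path. The card's barriers: median 41.7 kcal/mol; eight in ten from 34.9 kcal/mol to 47.1 kcal/mol. For a member left out, the estimate by the others' median lies 3.9 kcal/mol from its calculated barrier on the mean; it comes within two kcal/mol for 21% of the members. This reaction's own estimate, made without it, is 41.7 kcal/mol. This reaction's own calculation finds a barrier of 34.1 kcal/mol. That lies under the lower end of the span of the card's middle eight tenths. The estimate stands 7.6 kcal/mol too high, which is larger than the 3.9 kcal/mol that the card errs by on the mean. At the saddle point, the card has C5-C6 between 1.68 Å and 1.75 Å in eight of ten reactions and estimates 1.73 Å; calculated: 1.67 Å; the card has C3-O9 between 2.19 Å and 2.30 Å in eight of ten reactions and estimates 2.22 Å; calculated: 2.31 Å.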